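A: Start with the drawing: `FC(F)(F)O[C:4]([S:8][CH2:3][CH:7]=[CH2:9])=[CH2:1]`. C4 carries the trifluoromethoxy group through its oxygen, holds a double bond to the methylene C1, and is joined to the sulfur S8. S8 also holds C3, the methylene end of an allyl unit. C3 is joined to C7, and C7 has a double bond to the terminal methylene C9.

B: Any substituent on C3 or C9?

A: None. Both are plain methylene ends, and the one group of note stands on C4.

B: Which bonds have to change?

A: C1-C9 forms and S8-C3 breaks. C4-S8 rises to a double bond and C1-C4 drops to a single bond. On the allyl side, C3-C7 rises to a double bond and C7-C9 drops to a single bond. The whole change reads `FC(F)(F)O[C:4]([S:8][CH2:3][CH:7]=[CH2:9])=[CH2:1]>>FC(F)(F)O[C:4](=[S:8])[CH2:1][CH2:9][CH:7]=[CH2:3]`.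

B: Where is the fork, if both paths make and break the same bonds?

A: In the shape. The six reacting atoms C1, C4, S8, C3, C7 and C9 form a ring at the transition state, a chair on one path and a boat on the other.

B: What would one have said from the structures alone?

A: The forecaster reasoned that a boat would eclipse the two allyl-like halves and would add a repulsive contact between C4 and C7. The forecaster reasoned that a chair would stagger the forming and breaking bonds. It judged that the trifluoromethoxy group would sit outside the ring in both shapes and would lower both barriers equally.

B: And the sulfur?

A: The forecaster argued that the long sulfur bonds would loosen the ring and would relieve part of the eclipsing in the boat. The forecaster expected that the chair would have the lower barrier, with a real gap that the sulfur would narrow. The level is ωB97M-V/def2-TZVP//B3LYP-D3(BJ)/def2-SVP in the gas phase and the energies are given in electronic energy, unless something else is named; a barrier is counted from the reactant at its lowest located minimum. On the ordering of the two barriers, the blind forecast that the chair path would have the lower barrier holds: the barrier in electronic energy above the reactant at its lowest located minimum at ωB97M-V/def2-TZVP//B3LYP-D3(BJ)/def2-SVP in the gas phase on the chair path, 23.8 kcal/mol, is lower than that on the boat path, 28.8 kcal/mol. The blind forecast of 4.0 kcal/mol for the gap by which the chair path would lie below the other, both barriers taken in electronic energy above the reactant at its lowest located minimum at ωB97M-V/def2-TZVP//B3LYP-D3(BJ)/def2-SVP in the gas phase, came out 1.0 kcal/mol too small, which counts as a hit.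

B: Put the two paths side by side, then.

A: The chair path is favoured over the boat path, of the paths computed. In the calculation, the barrier in electronic energy above the reactant at its lowest located minimum at ωB97M-V/def2-TZVP//B3LYP-D3(BJ)/def2-SVP in the gas phase of the boat path lies 5.0 kcal/mol above that of the chair path.

B: What does the geometry's own level give?

A: The barrier in electronic energy above the reactant at its lowest located minimum at B3LYP-D3(BJ)/def2-SVP in the gas phase on the boat path, 21.7 kcal/mol, is higher than that on the chair path, 17.5 kcal/mol.

B: And the product side?

A: Both paths reach `C=CCCC(=S)OC(F)(F)F`. The reaction energy in electronic energy between the separate, relaxed molecules of the two sides at ωB97M-V/def2-TZVP//B3LYP-D3(BJ)/def2-SVP in the gas phase on the chair path, -9.9 kcal/mol, and that on the boat path, -9.9 kcal/mol, are about the same.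

B: Now the saddle points themselves. What do the two changing bonds look like on the chair path?

A: The chair structure has lengths of 2.17 Å for C1-C9 and 2.32 Å for S8-C3 at the chair transition state.

B: And on the boat path?

A: The boat structure has lengths of 2.26 Å for C1-C9 and 2.42 Å for S8-C3 at the boat transition state.

B: Where do these structures stand along the path?

A: Charges are IAO charges and bond orders are Wiberg bond orders in the IAO basis, at B3LYP-D3(BJ)/def2-SVP. The transition state is central in both paths, and within the boat, S8-C3 is further along than C1-C9 at the boat transition state.

B: What of the charges?

A: The two paths are about the same in the charge on C1, the charge on C3 and the charge on C9, all at the transition state. On the sulfur, the charge on S8 at the boat transition state, -0.03 e, is more negative than that at the chair transition state, 0.00 e.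

B: Does the S8-C3 distance at the transition state go along with the barrier in this pair?

A: In this pair the lower barrier in electronic energy above the reactant at its lowest located minimum at ωB97M-V/def2-TZVP//B3LYP-D3(BJ)/def2-SVP in the gas phase goes with the shorter S8-C3 distance at the transition state.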